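Start at the reactant end of the path, where two separate molecules stand and every bond is still as drawn on the left. The whole change is `C/[N:9]=[N+:3](\C)[N-:2]C.C[C:7]#[C:1]C>>C[N:9]1[N:3](C)[N:2](C)[C:1](C)=[C:7]1C`. The step drawn here, read from left to right, is a 1,3-dipolar cycloaddition of an azimine to an alkyne.

Take the azimine, `C/[N:9]=[N+:3](\C)[N-:2]C`. Its chain holds three nitrogens in a row: N9, N3 and N2. N9 is joined to N3 by a double bond, and N3 is joined to N2 by a single bond. The formal charges sit on the chain as well: plus on N3, minus on N2, and none on N9. Each of the three nitrogens carries one methyl group, the middle one included. The alkyne, `C[C:7]#[C:1]C`, has two reacting carbons, C7 and C1, joined by a triple bond, and each of them carries one methyl group. Its two ends are the same as drawn. There is no hydrogen on any of the five reacting atoms, and there is no ring in either molecule.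

Now the bonds. Two bonds form, both between the two molecules: N9-C7 joins one end of the nitrogen chain to one alkyne carbon, and N2-C1 joins the other end of the chain to the other carbon. No bond breaks. N9-N3 drops to a single bond. C7-C1 is a triple bond on the left and a double bond on the right. N3-N2 is drawn as a single bond on both sides.

The product, `C[C:1]1=[C:7](C)[N:9](C)[N:3](C)[N:2]1C`, carries no formal charge. Its ring has five atoms, N9, N3, N2, C1 and C7, with C1 and C7 joined by the double bond. Each of these ring atoms bears one methyl group, the same group that it bears on the left. The path runs from the two molecules through a saddle point, where the reacting atoms form a ring of five atoms, and on to this product.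

A bond's progress is the share made of its change in Wiberg bond order from end to end of the path; the energies, electronic, in the gas phase, at B3LYP-D3(BJ)/def2-SVP, count from the complex of the two partners. 19.3 kcal/mol up to the saddle point, -43.8 kcal/mol from end to end of the path. The saddle point has N9-C7 at 2.17 Å (bond order 0.32) and N2-C1 at 2.17 Å (bond order 0.32). 31%: so far, on the mean, the two forming bonds have come at the saddle point; over 158 steps of the class, computed alike, the median is 30%, and the middle eight tenths run from 28% to 32%: this step lies at the upper edge of that span, within a point of its end. Cut in two at their median reaction energy, -51.5 kcal/mol, these steps stand so: the more downhill half has its saddle points at a median of 29%, the other half at 30%: within a point of each other: in this class the two halves do not part; this step is of the less downhill half. Three classes, computed alike and ordered by their median reaction energies, each with that median and, behind it, the median of how far the bonds have come at its saddle points: this step's own class, 158 steps: -51.5 kcal/mol, 30%; 68 steps of the kind a [2+2] cycloaddition of two ketenes to a cyclobutane-1,3-dione: -27.8 kcal/mol, 39%; 74 steps of the kind a loss of dinitrogen from a 2,5-disubstituted tetrazole to a nitrile imine: +20.4 kcal/mol, 68%. In this step's class the bonds have come within 2 points of the class's median in eight of ten or more of the steps: so much to allow for on a next step of the class.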